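`CCC[C:3]#[N+:1][CH-:6][C:4](C(F)(F)F)=[O:7]`

A propyl chain sits on C3 and a trifluoromethyl group on C4 in the step we have on the board today: `CCC[C:3]#[N+:1][CH-:6][C:4](C(F)(F)F)=[O:7]>>CCC[c:3]1[n:1][cH:6][c:4](C(F)(F)F)[o:7]1`. On the left, C3 stands in a triple bond to N1, which carries the formal plus charge. N1 is joined to C6, which carries one hydrogen and the formal minus charge, and C6 is joined to C4, where O7 sits as a carbonyl oxygen. The step drawn here, read from left to right, is a ring closure of a C-acyl nitrile ylide to an oxazole.

Let us read off what the drawing demands. C3-O7 forms, and that is the one new bond. C4-O7 drops to a single bond. C6-C4 gains double-bond character, and C3-N1 drops from a triple to a double bond. On the right we have a five-membered ring, and the formal charges of the left side are gone.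

Now for what the drawing leaves open. How high is the saddle point between these two structures? How much energy lies between the ylide and the oxazole? And how far do those numbers differ from one level of theory to another, for this one saddle point?

The saddle point and the minima on both sides were optimised at B3LYP-D3(BJ)/def2-SVP, and each of the other levels we look at today is a single point on those structures. For what comes next, unless something else is named, an energy here is an electronic energy at B3LYP-D3(BJ)/def2-SVP in the gas phase and a barrier is counted from the reactant at its lowest located minimum.

We start with the level of the geometry itself. There the calculation finds a barrier of 2.7 kcal/mol at B3LYP-D3(BJ)/def2-SVP in the gas phase, in electronic energy, above the reactant at its lowest located minimum. Across the whole step we have a reaction energy of -36.6 kcal/mol at B3LYP-D3(BJ)/def2-SVP in the gas phase, in electronic energy, between the reactant and the product, each at its lowest located minimum.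

We leave the structures as they stand, and now the step has a barrier of 3.1 kcal/mol at B3LYP/def2-SVP//B3LYP-D3(BJ)/def2-SVP in the gas phase, in electronic energy, above the reactant at its lowest located minimum. For its two ends we write down a reaction energy of -36.6 kcal/mol at B3LYP/def2-SVP//B3LYP-D3(BJ)/def2-SVP in the gas phase, in electronic energy, between the reactant and the product, each at its lowest located minimum. Set against B3LYP-D3(BJ)/def2-SVP, B3LYP/def2-SVP//B3LYP-D3(BJ)/def2-SVP moves the barrier, counted from the reactant at its lowest located minimum, by 0.4 kcal/mol: the two values count as about the same; both barriers are in electronic energy in the gas phase.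

Next on the board, the step has a barrier of 2.4 kcal/mol at B3LYP-D3(BJ)/def2-TZVP//B3LYP-D3(BJ)/def2-SVP in the gas phase, in electronic energy, above the reactant at its lowest located minimum. Its two ends come with a reaction energy of -35.1 kcal/mol at B3LYP-D3(BJ)/def2-TZVP//B3LYP-D3(BJ)/def2-SVP in the gas phase, in electronic energy, between the reactant and the product, each at its lowest located minimum. Set against B3LYP-D3(BJ)/def2-SVP, B3LYP-D3(BJ)/def2-TZVP//B3LYP-D3(BJ)/def2-SVP moves the barrier, counted from the reactant at its lowest located minimum, by 0.3 kcal/mol: the two values count as about the same; both barriers are in electronic energy in the gas phase. Outside that comparison, for steps of this kind the more reliable ωB97M-V/def2-TZVP puts the reaction energy about 10 kcal/mol lower than B3LYP-D3(BJ)/def2-TZVP does, which would make it about -45 kcal/mol for this step.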